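In `C[C:9](=[O:6])[C@@H:3](c1ccncc1)[SiH:2](C)C>>C/[C:9]([O:6][SiH:2](C)C)=[CH:3]/c1ccncc1`, which bonds have to be made and broken? Si2-O6 has to be made, and Si2-C3 has to be broken. As drawn, from left to right, this step is a 1,3-shift of a silyl group from carbon to oxygen. What do you have on the left? It is a methyl ketone: C9 is the carbonyl carbon, it carries a methyl group, it is double-bonded to O6, and its remaining neighbour is C3. And what sits on C3? You count four neighbours: C9, one hydrogen, Si2, and a pyridine ring joined through the ring carbon opposite the ring nitrogen. C3 is a stereocentre as drawn. Si2 carries two methyl groups and one hydrogen. Now what is the molecule on the right? It is a silyl enol ether. Si2 passes from C3 to O6, and O6 now links C9 and Si2. C3-C9 rises to a double bond, and C9-O6 drops to a single bond. C3 has three neighbours now: C9, its hydrogen and the pyridine ring. Across the new double bond, you see the methyl group on C9 and the pyridine ring on C3 drawn on opposite sides. The energies are electronic, in the gas phase; the geometries come from B3LYP-D3(BJ)/def2-SVP and stay the same at both levels; each reaction energy is taken between the reactant and the product, each at its lowest located minimum. From B3LYP-D3(BJ)/def2-SVP to B3LYP-D3(BJ)/def2-TZVP this step's reaction energy goes from -10.5 kcal/mol to -13.1 kcal/mol, a shift of -2.6 kcal/mol. Over 203 counted steps of this class, the shift has a median of -2.5 kcal/mol, eight of ten from -3.3 kcal/mol to -1.8 kcal/mol; this step is among those counted and lies inside that span. For a further step in this class, take 2.5 kcal/mol off its reaction energy at B3LYP-D3(BJ)/def2-SVP to estimate the one at B3LYP-D3(BJ)/def2-TZVP, allowing 0.8 kcal/mol (how far that span reaches from its median); such a margin covers the move from one level to the other and says nothing of the error left at the second. Worked on this step, -10.5 kcal/mol less 2.5 kcal/mol makes -13.0 kcal/mol; the value computed at B3LYP-D3(BJ)/def2-TZVP is -13.1 kcal/mol, 0.1 kcal/mol away, inside the margin.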